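`C/[CH:9]=[CH:1]/[CH:6]=[CH:5]/CO.C/[CH:2]=[CH:8]/[N+](=O)[O-]>>C[C@H:9]1[CH:1]=[CH:6][C@@H:5](CO)[C@H:8]([N+](=O)[O-])[C@H:2]1C`

`CO/[CH:5]=[CH:6]/[CH:1]=[CH:9]/C.C/[CH:2]=[CH:8]/[N+](=O)[O-]>>CO[C@H:5]1[CH:6]=[CH:1][C@@H:9](C)[C@@H:2](C)[C@@H:8]1[N+](=O)[O-]`

Read from left to right, both reactions drawn here are of one class: each is a Diels-Alder reaction.

What stays the same in both reactions is the partner with the nitro group, a nitropropene: a double bond between C2 and C8, with a methyl group on C2 and the nitro group on C8. Also the same is the diene's chain of four carbons, C9, C1, C6 and C5, with double bonds at C9-C1 and C6-C5 and a methyl group on C9. The same bonds change in the hydroxymethyl member and the methoxy member. Two bonds form, C9-C2 and C5-C8, and none breaks. C9-C1, C6-C5 and C2-C8 each drops to a single bond, and C1-C6 rises to a double bond. The one group that is changed stands on C5, an atom that takes on a new bond in C5-C8. In the hydroxymethyl member, C5 carries a methylene carbon that bears a hydroxyl group; in the methoxy member, C5 is bonded directly to the oxygen of the methoxy group. Each product is a cyclohexene: a six-membered ring of C9, C1, C6, C5, C8 and C2, with its double bond at C1-C6, methyl groups on C9 and C2, the nitro group on C8 and the changed group on C5.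

Either member's barrier starts from the separated molecules; one set of geometries, from B3LYP-D3(BJ)/def2-SVP, serves both levels; which barrier is the lower is said only for gaps over 1.0 kcal/mol; electronic energy and the gas phase hold for every barrier here. Each member's transition state is the exo one; the endo paths are not compared here. The barriers at B3LYP-D3(BJ)/def2-SVP are 6.9 kcal/mol for the hydroxymethyl member and 6.3 kcal/mol for the methoxy member; at 0.6 kcal/mol apart the two are too close to call. At B3LYP-D3(BJ)/def2-TZVP the barrier is 12.3 kcal/mol for the hydroxymethyl member and 11.2 kcal/mol for the methoxy member, a gap of 1.1 kcal/mol with the methoxy member as the lower. Set against B3LYP-D3(BJ)/def2-SVP, B3LYP-D3(BJ)/def2-TZVP moves the hydroxymethyl member's barrier by +5.4 kcal/mol and the methoxy member's by +4.9 kcal/mol; the gap, the methoxy member's barrier less the hydroxymethyl member's, goes from -0.6 kcal/mol to -1.1 kcal/mol: a move of 0.5 kcal/mol. Across 3,505 counted pairs of 3,749 reactions in this class, the same change of level moves a barrier by 4.1 kcal/mol in the median and a pair's gap by 0.3 kcal/mol, sizes without sign; eight of ten gaps move by 0.7 kcal/mol or less; among the 2,051 pairs with a called gap at B3LYP-D3(BJ)/def2-SVP the order is the same at B3LYP-D3(BJ)/def2-TZVP for 1,809, the other way round for 2 and too close to call for 240; this pair is among those counted. For a further pair of this class, the gap at B3LYP-D3(BJ)/def2-SVP stands for the gap at B3LYP-D3(BJ)/def2-TZVP, give or take 0.7 kcal/mol in eight cases of ten; a single barrier is another matter: its median move, 4.1 kcal/mol, is at least twice the gap's, 0.3 kcal/mol; what is counted is how the change of level carries through a pair, not the error of either level. This pair's own move of the gap, 0.5 kcal/mol, lies within the 0.7 kcal/mol of eight in ten; too close to call at B3LYP-D3(BJ)/def2-SVP, the pair's order is called at B3LYP-D3(BJ)/def2-TZVP: the methoxy member has the lower barrier.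

How often such an estimate holds was counted on some computed cases of the class; for further cases it may hold less often.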